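The bonds at stake carry their atom labels in the reaction as drawn: `C/[N+:4]([O-:5])=[CH:7]/c1cccc(Cl)c1.N#C[C:2]#[C:8]C#N>>C[N:4]1[O:5][C:8](C#N)=[C:2](C#N)[C@@H:7]1c1cccc(Cl)c1`. As drawn, from left to right, this step is a 1,3-dipolar cycloaddition of a nitrone to an alkyne.

C7-C2 and O5-C8 are the two bonds to be made. C7 is the carbon of the nitrone and C2 is one carbon of the alkyne; O5 is the nitrone oxygen and C8 is the other alkyne carbon. Nothing leaves either molecule: every atom of both ends up in the one product.

The nitrone is a chain of three atoms, C7, N4 and O5. N4 carries a formal positive charge and a methyl group, and it is double-bonded to C7. O5 is bound to N4 alone and carries the formal negative charge. C7 bears one hydrogen and a phenyl ring with a chlorine at a meta position. The alkyne has C2 and C8 joined by a triple bond, with one cyano group on each carbon, so its two ends are alike as drawn, and it has no hydrogen at all.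

C7-N4 drops to a single bond. C2-C8, triple in the alkyne, is a double bond in the product. At the saddle point the reacting atoms C7, N4, O5, C8 and C2 form a ring of five atoms.

What is new in the product is a five-membered ring of N4, O5, C8, C2 and C7. C8 now bears O5 and its cyano group, C2 bears C7 and its cyano group, and C7 is a stereocentre bearing hydrogen, the chlorophenyl ring, N4 and C2. The product shows no formal charges.

Geometries from B3LYP-D3(BJ)/def2-SVP; on them electronic energies in the gas phase, barriers from the separated molecules. +3.7 kcal/mol: by so much this step's barrier moves from B3LYP-D3(BJ)/def2-SVP, 3.8 kcal/mol, to B3LYP-D3(BJ)/def2-TZVP, 7.5 kcal/mol. Eight of ten of the 194 steps of its class computed alike show a move between +3.8 kcal/mol and +5.4 kcal/mol, with a median of +4.6 kcal/mol: this step lies under the lower end of that span. A next step of this class computed alike: its barrier at B3LYP-D3(BJ)/def2-SVP plus the class's median, give or take 0.8 kcal/mol, is what to expect at B3LYP-D3(BJ)/def2-TZVP: it held in eight of ten or more of these steps. For this step the sum did not come within the allowance: 8.4 kcal/mol, 0.9 kcal/mol from its barrier at B3LYP-D3(BJ)/def2-TZVP.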